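What does "the barrier" mean for the step `COC(=O)C[N:2]=[N+:4]=[N-:5].S=[C:9]=[N:1]c1ccccc1>>COC(=O)C[n:2]1[n:4][n:5][c:9](=S)[n:1]1-c1ccccc1`, given that one saddle point can be quoted as several numbers, all of them correct?

Two bonds have to be made, N2-N1 and N5-C9, and the drawing marks none that has to be broken. N2 is the azide nitrogen that carries the methylene group next to the ester group, and N5 is the terminal nitrogen of the same azide. N1 carries the phenyl ring, and C9 is the carbon between N1 and sulfur. N4-N5 and N1-C9 are drawn double in the two partners, and both remain as links of the new ring. The product holds a five-membered ring of four nitrogen atoms and one carbon atom, with a sulfur atom doubly bonded to that carbon. As drawn, from left to right, this step is a 1,3-dipolar cycloaddition of an organic azide to an isothiocyanate. This way round at the carbon-nitrogen double bond is one of several ways in which these two partners could add: at either double bond of the isothiocyanate group, and either way round at each; calculation alone does not settle which way such partners take in an experiment.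

Three questions stand open. How high is the saddle point of this step? From which starting point is its height counted? How far does the figure move when the same structures go to other levels?

For the energies, here the level is ωB97M-V/def2-TZVP//B3LYP-D3(BJ)/def2-SVP in the gas phase, energies are told in electronic energy and a barrier is measured from the separated molecules, save where something else is named. On that footing the step has a barrier of 41.6 kcal/mol above the separated molecules, in electronic energy at ωB97M-V/def2-TZVP//B3LYP-D3(BJ)/def2-SVP in the gas phase.

The starting point comes next. The two partners also form a complex at the reactant end of the path, and that minimum is a zero of its own. From there the same saddle point shows a barrier of 48.2 kcal/mol above the complex of the two partners, in electronic energy at ωB97M-V/def2-TZVP//B3LYP-D3(BJ)/def2-SVP in the gas phase. Counted from the complex of the two partners the barrier in electronic energy at B3LYP-D3(BJ)/def2-SVP in the gas phase is 9.8 kcal/mol higher than counted from the separated molecules. The depth of the complex is no sharp number here: in a double-zeta basis close partners borrow each other's basis functions, and that lowers both the complex and the transition state by a few kcal/mol against the separated molecules.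

The level of theory is the other thing that changes the number. Keeping the structures of the saddle point and of the minima on both sides as B3LYP-D3(BJ)/def2-SVP gave them, the barrier in electronic energy above the separated molecules in the gas phase is 35.0 kcal/mol at B3LYP-D3(BJ)/def2-SVP, 39.2 kcal/mol at PBE0-D3(BJ)/def2-TZVP, 40.8 kcal/mol at ωB97X-D/6-311+G(d,p), 44.8 kcal/mol at ωB97X-D/def2-TZVP and 41.6 kcal/mol at ωB97M-V/def2-TZVP. Each of these figures can be set against the level that made the geometry. For the first of the other levels, going from B3LYP-D3(BJ)/def2-SVP to PBE0-D3(BJ)/def2-TZVP//B3LYP-D3(BJ)/def2-SVP, in electronic energy in the gas phase, raises the barrier, counted from the separated molecules, by 4.2 kcal/mol. In the same comparison, going from B3LYP-D3(BJ)/def2-SVP to ωB97X-D/6-311+G(d,p)//B3LYP-D3(BJ)/def2-SVP, in electronic energy in the gas phase, raises the barrier, counted from the separated molecules, by 5.8 kcal/mol. And with the same starting level, going from B3LYP-D3(BJ)/def2-SVP to ωB97X-D/def2-TZVP//B3LYP-D3(BJ)/def2-SVP, in electronic energy in the gas phase, raises the barrier, counted from the separated molecules, by 9.8 kcal/mol.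

That leaves where the step leads. The step has a reaction energy that comes to -0.7 kcal/mol between the minima at the two ends of the path, in electronic energy at ωB97M-V/def2-TZVP//B3LYP-D3(BJ)/def2-SVP in the gas phase. It also has a reaction energy that comes to 5.3 kcal/mol between the minima at the two ends of the path, in electronic energy at B3LYP-D3(BJ)/def2-SVP in the gas phase.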